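`C[C:4]([O:2][CH2:7][C:9](c1ccc(C#N)cc1)=[CH2:3])=[S:1]`

S1-C3 has to form and O2-C7 has to break in the reaction `C[C:4]([O:2][CH2:7][C:9](c1ccc(C#N)cc1)=[CH2:3])=[S:1]>>C[C:4](=[O:2])[S:1][CH2:3][C:9](c1ccc(C#N)cc1)=[CH2:7]`. The step drawn here, read from left to right, is a concerted [3,3] rearrangement of an O-allylic thiono compound to the S-allylic thiolo compound. In the reactant `[CH2:3]=[C:9]([CH2:7][O:2][C:4](C)=[S:1])c1ccc(C#N)cc1`, C4 carries a methyl group, a double bond to S1 and a single bond to O2. O2 is joined to the methylene carbon C7, and C7 is joined to C9. C9 is an alkene carbon: it bears a benzene ring with a cyano group in the para position, and its double bond runs to the terminal methylene carbon C3. The chain S1, C4, O2, C7, C9, C3 counts six atoms, with the thiocarbonyl sulfur at one end and the terminal methylene carbon at the other. At the saddle point these six reacting atoms form a ring, and its shape is a chair. Around the chain, S1-C4 drops to a single bond and C4-O2 rises to a double bond. At the alkene end, C9-C3 drops to a single bond and C7-C9 rises to a double bond. The product `[CH2:7]=[C:9]([CH2:3][S:1][C:4](C)=[O:2])c1ccc(C#N)cc1` is an isomer of the reactant, and what is new in it is the link through sulfur: S1 now bridges C4 and C3, O2 is a carbonyl oxygen on C4, and C7 is the terminal methylene carbon on C9. Electronic energies in the gas phase, barriers from the reactant at its lowest located minimum; both levels on geometries from B3LYP-D3(BJ)/def2-SVP. 29.4 kcal/mol at B3LYP-D3(BJ)/def2-SVP, 27.8 kcal/mol at B3LYP-D3(BJ)/def2-TZVP: this step's barrier moves by -1.6 kcal/mol between the two. Eight of ten of the 201 steps of its class computed alike show a move between -2.1 kcal/mol and -0.8 kcal/mol, with a median of -1.4 kcal/mol: this step lies inside that span. The barrier at B3LYP-D3(BJ)/def2-TZVP of a next step computed alike is estimated by its barrier at B3LYP-D3(BJ)/def2-SVP with the class's median added, give or take 0.7 kcal/mol: the sum lay that near in eight of ten or more of the steps counted. With nothing added this step's barrier at B3LYP-D3(BJ)/def2-SVP lies 1.6 kcal/mol from the one at B3LYP-D3(BJ)/def2-TZVP; the class's median brings it to 28.0 kcal/mol, which is 0.2 kcal/mol off: within the allowance. This step is itself among the 201 steps counted.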